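`c1coc(/[CH:5]=[CH:2]/[CH:1]=[CH2:8])c1.CO/[CH:3]=[CH:7]/C#N`

We begin at the board with the ring of six reacting atoms: C5, C2, C1, C8, C7 and C3. Here is the whole step, with those labels on it: `c1coc(/[CH:5]=[CH:2]/[CH:1]=[CH2:8])c1.CO/[CH:3]=[CH:7]/C#N>>CO[C@H:3]1[C@@H:5](c2ccco2)[CH:2]=[CH:1][CH2:8][C@@H:7]1C#N`. C5 bears the furan ring, C3 bears the methoxy group and C7 bears the cyano group, while C8 is a methylene end. Two new bonds close the ring: C8-C7 forms and C5-C3 forms. Around the ring, C1-C2 rises to a double bond, C8-C1 drops to a single bond, C2-C5 drops to a single bond, and C7-C3 drops to a single bond. The step drawn here, read from left to right, is a Diels-Alder reaction. The saddle point on our board is the exo one, with the cyano group as the reference group.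

How high does this saddle point stand? And which of several correct numbers do we mean when we say its barrier?

We need a convention before we write anything down: energies are given in electronic energy at ωB97M-V/def2-TZVP//B3LYP-D3(BJ)/def2-SVP in the gas phase and a barrier is counted from the separated molecules, unless something else is named. On that footing, the calculation puts a barrier of 26.7 kcal/mol above the separated molecules, in electronic energy at ωB97M-V/def2-TZVP//B3LYP-D3(BJ)/def2-SVP in the gas phase on the board.

Now let us walk through the kinds of energy, with the saddle point itself untouched. Zero-point energy comes next, and we write a barrier of 28.0 kcal/mol above the separated molecules, in electronic energy with zero-point energy at ωB97M-V/def2-TZVP//B3LYP-D3(BJ)/def2-SVP in the gas phase. Beneath it goes a barrier of 27.3 kcal/mol above the separated molecules, in enthalpy at ωB97M-V/def2-TZVP//B3LYP-D3(BJ)/def2-SVP in the gas phase.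

The free energy of activation is the difference in Gibbs free energy between the saddle point and the molecules it starts from, the quantity that enters a rate through transition state theory.

The harmonic treatment brings us to a barrier of 41.1 kcal/mol above the separated molecules, in free energy (harmonic, 1 atm) at ωB97M-V/def2-TZVP//B3LYP-D3(BJ)/def2-SVP in the gas phase. Handling the low modes separately, we have a barrier of 42.1 kcal/mol above the separated molecules, in free energy (low modes after Grimme, 1 atm) at ωB97M-V/def2-TZVP//B3LYP-D3(BJ)/def2-SVP in the gas phase. Then we switch the standard state, and the harmonic column reads as a barrier of 39.2 kcal/mol above the separated molecules, in free energy (harmonic, 1 M) at ωB97M-V/def2-TZVP//B3LYP-D3(BJ)/def2-SVP in the gas phase. With the low modes handled separately in that standard state, we arrive at a barrier of 40.2 kcal/mol above the separated molecules, in free energy (low modes after Grimme, 1 M) at ωB97M-V/def2-TZVP//B3LYP-D3(BJ)/def2-SVP in the gas phase.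

Now we keep the structures and change the method that evaluates them. On the geometries optimised at B3LYP-D3(BJ)/def2-SVP, the saddle point's and those of the minima on both sides, the barrier in electronic energy above the separated molecules in the gas phase comes to 21.5 kcal/mol at B3LYP-D3(BJ)/def2-SVP, 25.4 kcal/mol at B3LYP-D3(BJ)/def2-TZVP, 22.2 kcal/mol at PBE0-D3(BJ)/def2-TZVP, 26.4 kcal/mol at ωB97X-D/6-311+G(d,p) and 26.7 kcal/mol at ωB97M-V/def2-TZVP. Let us read these against the level of the geometry, one at a time. For the first pair, from B3LYP-D3(BJ)/def2-SVP to B3LYP-D3(BJ)/def2-TZVP//B3LYP-D3(BJ)/def2-SVP the barrier, counted from the separated molecules, rises by 3.9 kcal/mol; both barriers are in electronic energy in the gas phase. For the next pair, from B3LYP-D3(BJ)/def2-SVP to PBE0-D3(BJ)/def2-TZVP//B3LYP-D3(BJ)/def2-SVP the barrier, counted from the separated molecules, moves by 0.7 kcal/mol: the two values count as about the same; both barriers are in electronic energy in the gas phase. For the third pair, from B3LYP-D3(BJ)/def2-SVP to ωB97X-D/6-311+G(d,p)//B3LYP-D3(BJ)/def2-SVP the barrier, counted from the separated molecules, rises by 4.9 kcal/mol; both barriers are in electronic energy in the gas phase.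

The continuum media come last on the board. We start with acetonitrile, where going from the gas phase to a conductor-like polarizable continuum model of acetonitrile at B3LYP-D3(BJ)/def2-SVP, in electronic energy, raises the barrier, counted from the separated molecules, by 1.3 kcal/mol. The second model gives its own entry: going from the gas phase to the SMD (solvation model based on density) continuum model of acetonitrile at B3LYP-D3(BJ)/def2-SVP, in electronic energy, raises the barrier, counted from the separated molecules, by 1.3 kcal/mol. We turn to toluene, where going from the gas phase to a conductor-like polarizable continuum model of toluene at B3LYP-D3(BJ)/def2-SVP, in electronic energy, moves the barrier, counted from the separated molecules, by 0.7 kcal/mol: the two values count as about the same. Its second model completes the column: going from the gas phase to the SMD (solvation model based on density) continuum model of toluene at B3LYP-D3(BJ)/def2-SVP, in electronic energy, raises the barrier, counted from the separated molecules, by 1.4 kcal/mol.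

And where does the step lead?

The step has a -16.9 kcal/mol reaction energy between the minima at the two ends of the path, in electronic energy at B3LYP-D3(BJ)/def2-SVP in the gas phase.

It also has a -23.9 kcal/mol reaction energy between the minima at the two ends of the path, in electronic energy at ωB97M-V/def2-TZVP//B3LYP-D3(BJ)/def2-SVP in the gas phase.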